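What the forecaster had: the two structures, the bonds that change, the level, the medium and the question. Missing from its view: every number of the calculation.

The reaction as drawn: `C=[C:2]=[C:4](C)N.C[N:9](N)[CH3:6]>>C=[C:2]([C@:4](C)(N)[N:9](C)N)[CH3:6]`. Partner A is `C[N:9]([CH3:6])N`, which bears C6 and N9, and partner B is `C=[C:2]=[C:4](C)N`, which bears C2 and C4. N9 carries three groups: the methyl group of C6, a second methyl group and an amino group. Partner B is an allene. C2 is its central carbon, joined to a methylene end on one side and to C4 on the other, and C4 bears a methyl group and an amino group. As drawn, C6-N9 breaks, C6-C2 forms and N9-C4 forms, while C4-C2 drops to a single bond. So the methyl group of C6 moves from N9 to the central carbon, N9 ends up on C4, and the methylene end keeps its double bond to C2. The reacting atoms C6, N9, C4 and C2 form a ring of four atoms at the transition state.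

The forecaster reasoned that moving a methyl group this way would be costly. It thought the methyl carbon would have to be partly bonded to two centres at once. It argued that the four-membered geometry should force poor orbital overlap. The forecaster judged that no strong polar force would help the step along. It reasoned that the amino group on C4 should resist attack by a nitrogen there. The forecaster thought the lone pair of the second nitrogen on N9 might help a little in loosening C6-N9. From these costs the forecaster guessed a figure for the barrier. It expected C6-N9 to be stretched beyond its normal length at the saddle point. It expected N9-C4 to be slightly longer than that. The forecaster pictured the methyl transfer holding the structure near the middle of the path, and it expected a central transition state.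

Now the height of the climb, and the convention for it. Energies are given in electronic energy at ωB97M-V/def2-TZVP//B3LYP-D3(BJ)/def2-SVP in the gas phase, unless something else is named, and a barrier is counted from the separated molecules. The climb splits into three terms, two of distortion and one of interaction. The 56.9 kcal/mol of electronic energy to distort partner A, the 54.3 kcal/mol of electronic energy to distort partner B and the electronic interaction energy of -44.5 kcal/mol between them add up to the barrier of 66.7 kcal/mol in electronic energy above the separated molecules at B3LYP-D3(BJ)/def2-SVP in the gas phase. Between the two partners, the electronic distortion energy of partner B at B3LYP-D3(BJ)/def2-SVP in the gas phase, 54.3 kcal/mol, is smaller than that of partner A, 56.9 kcal/mol. Across the three levels, with the saddle point and the minima on both sides kept as optimised at B3LYP-D3(BJ)/def2-SVP, the barrier in electronic energy above the separated molecules in the gas phase comes to 66.7 kcal/mol at B3LYP-D3(BJ)/def2-SVP, 71.5 kcal/mol at M06-2X/def2-TZVP and 69.5 kcal/mol at ωB97M-V/def2-TZVP. The blind forecast of 57.0 kcal/mol for the barrier in electronic energy above the separated molecules at ωB97M-V/def2-TZVP//B3LYP-D3(BJ)/def2-SVP in the gas phase came out 12.5 kcal/mol too low.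

On to the frontier orbitals of the two molecules. The gap from the HOMO of partner B to the LUMO of partner A at B3LYP-D3(BJ)/def2-SVP, 6.8 eV, is larger than the gap from the HOMO of partner A to the LUMO of partner B at B3LYP-D3(BJ)/def2-SVP, 5.5 eV.

The calculation locates a saddle point with a single imaginary frequency of 523i cm-1. Which atoms move in that mode? C6-N9 makes up 79% of the stretching of the three forming and breaking bonds in the imaginary mode, C6-C2 makes up 14% of the stretching of the three forming and breaking bonds in the imaginary mode, and N9-C4 makes up 7% of the stretching of the three forming and breaking bonds in the imaginary mode.

Now the bond that N9 makes to C4. The computed geometries have N9-C4 measuring 1.49 Å at the product end of the path and N9-C4 measuring 1.54 Å at the transition state. The forecast of 2.05 Å for N9-C4 came out 0.51 Å too long.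

Next the bond between C6 and N9, the one that breaks. Here the path has C6-N9 measuring 1.45 Å at the reactant end of the path and C6-N9 measuring 1.99 Å at the transition state. The forecast of 1.95 Å for C6-N9 came out 0.04 Å too short, which counts as a hit. Side by side, C6-N9 at the transition state, 1.99 Å, is longer than N9-C4, 1.54 Å.

For the remaining bond, the one that the methyl carbon makes to the central carbon, the geometries give C6-C2 measuring 2.40 Å at the transition state and C6-C2 measuring 1.51 Å at the product end of the path.

One convention for everything that comes next: by bond order is meant the Wiberg bond order in the IAO basis, by charge the IAO charge, at B3LYP-D3(BJ)/def2-SVP. Charge moves between the two molecules on the way up. Partner A has given up 0.27 e of charge at the transition state, and partner B has taken up 0.27 e of charge at the transition state.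

How far has each bond come? N9-C4 stands at 90% of its change in bond order at the transition state, C6-N9 stands at 55% of its change in bond order, and C6-C2 stands at 42% of its change in bond order. For the two new bonds, the bond order of N9-C4 at the transition state, 0.85, is larger than that of C6-C2, 0.43. At the transition state, N9-C4 is further along than C6-N9. Along the path the bonds change in one stage. The three forming and breaking bonds have made 62% of their change in bond order on average at the transition state. The blind forecast that the transition state would be central does not hold: this is a late transition state.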